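`COC(OC)[C:7]1=[CH:8][C@@H:5](C)[N:2]=[N:4][CH2:6]1>>COC(OC)[C:7](/[CH:8]=[CH:5]\C)=[CH2:6].[N:2]#[N:4]`

`CCOC(=O)[C:7]1=[CH:8][C@H:5](C)[N:2]=[N:4][CH2:6]1>>CCOC(=O)[C:7](/[CH:8]=[CH:5]\C)=[CH2:6].[N:2]#[N:4]`

The two reactions drawn here belong to one class: read from left to right, each is a retro-Diels-Alder loss of dinitrogen from a 3,6-dihydropyridazine to a diene.

The single change between the two structures lies on C7: the dimethoxymethyl member carries a dimethoxymethyl group there, a carbon with two methoxy groups and one hydrogen, and the ethoxycarbonyl member carries an ethyl ester group, joined through its carbonyl carbon. Each reactant is a six-membered ring, running C7, C8, C5, N2, N4, C6 and back to C7. A double bond joins C7 to C8, and another joins N2 to N4. C5 bears a methyl group and one hydrogen, and C6 is a methylene carbon. In both members C5-N2 and C6-N4 break, which opens the ring and sets N2 and N4 free as one molecule. No new connection between atoms forms. C5-C8 rises to a double bond, C7-C6 rises to a double bond, C8-C7 drops to a single bond, and N4-N2 rises to a triple bond. The changed group stands on neither breaking bond: C7 is bonded directly to C6, the carbon end of C6-N4. The products are dinitrogen and an open-chain diene, with C6 as its terminal methylene, the group on C7, and the methyl group on C5 at the other end of the chain.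

Which barrier is the lower is said only for gaps over 1.0 kcal/mol; the kind of energy and the medium stay the same throughout: electronic energy, in the gas phase; both members' barriers are counted from the reactant at its lowest located minimum; no structure is optimised anew for either level: the geometries are those of B3LYP-D3(BJ)/def2-SVP. The barriers at B3LYP/def2-SVP are 14.5 kcal/mol for the dimethoxymethyl member and 12.2 kcal/mol for the ethoxycarbonyl member: the ethoxycarbonyl member has the lower barrier, by 2.3 kcal/mol. At B3LYP-D3(BJ)/def2-SVP the calculation gives 13.7 kcal/mol for the dimethoxymethyl member and 11.9 kcal/mol for the ethoxycarbonyl member; the gap is 1.8 kcal/mol, and the lower barrier is the ethoxycarbonyl member's. The barriers move by -0.8 kcal/mol for the dimethoxymethyl member and by -0.3 kcal/mol for the ethoxycarbonyl member between B3LYP/def2-SVP and B3LYP-D3(BJ)/def2-SVP; the gap, the ethoxycarbonyl member's barrier less the dimethoxymethyl member's, goes from -2.3 kcal/mol to -1.8 kcal/mol: a move of 0.5 kcal/mol. For the 315 pairs counted in this class, which 253 reactions make up, the same change of level moves a barrier by 0.4 kcal/mol in the median and a pair's gap by 0.3 kcal/mol, sizes without sign; eight of ten gaps move by 0.8 kcal/mol or less; the order that is called at B3LYP/def2-SVP, in 159 pairs, stands at B3LYP-D3(BJ)/def2-SVP in 128, is turned round in 1 and is too close to call in 30; this pair is one of those counted. Where a further pair of the class comes in, take the gap at B3LYP/def2-SVP as the estimate of the gap at B3LYP-D3(BJ)/def2-SVP, usually to within 0.8 kcal/mol; the barriers themselves move somewhat further: 0.4 kcal/mol in the median against 0.3 kcal/mol, less than twice as far; how true either level is lies outside these numbers. Worked on this pair: a move of 0.5 kcal/mol, within the allowance of 0.8 kcal/mol; the order of the two holds, with the ethoxycarbonyl member the lower at B3LYP/def2-SVP as at B3LYP-D3(BJ)/def2-SVP.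

How often such an estimate holds was counted on some computed cases of the class; for further cases it may hold less often.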